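The ring of atoms in which the bonds change belongs to the saddle point of the reaction `FC(F)(F)[C:5]#[N+:2][O-:6].C/[CH:1]=[CH:9]\CO>>C[C@@H:1]1[C:5](C(F)(F)F)=[N:2][O:6][C@@H:9]1CO`, and it holds five atoms: C5, N2 and O6 of the nitrile oxide and C1 and C9 of the alkene. In the nitrile oxide, C5 carries the trifluoromethyl group and is joined by a triple bond to N2, which bears a formal positive charge; N2 is joined by a single bond to O6, which bears a formal negative charge. The ends of this three-atom chain are C5 and O6. The alkene supplies the other two atoms: C1 carries a methyl group, C9 carries a hydroxymethyl group, each also carries one hydrogen, and the two groups are drawn on the same side of the double bond between C1 and C9. Each alkene carbon has one such group, so the chain can meet the alkene in two orientations. The product as drawn has the orientation in which C5 binds C1 and O6 binds C9. That product is a five-membered ring of C1, C5, N2, O6 and C9. In it C5 bears the trifluoromethyl group and is doubly bonded to N2, N2 is singly bonded to O6, and O6 is bonded to C9, which bears the hydroxymethyl group; C1, with its methyl group, links C5 to C9. The product bears no formal charge on any atom. C1 and C9 are stereocentres in the product, each with four different substituents. The methyl, hydroxymethyl and trifluoromethyl groups pass into the product as they are drawn in the reactants.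

No structure was relaxed in a solvent: each number there rests on single points at the gas-phase geometries and is set against the gas phase; energies are electronic, at B3LYP-D3(BJ)/def2-SVP, the barrier counted from the complex of the two partners; 0.5 kcal/mol or less counts as about the same. The calculation gives this step a barrier of 11.8 kcal/mol in the gas phase. The conductor-like model raises the barrier by 0.4 kcal/mol in acetonitrile and raises it by 0.2 kcal/mol in toluene: both count as about the same as in the gas phase. SMD raises the barrier by 0.5 kcal/mol in acetonitrile and raises it by 0.6 kcal/mol in toluene: the first counts as about the same as in the gas phase. Which of the two continuum models is used, the conductor-like one or SMD, moves the barrier by no more than 0.5 kcal/mol for either solvent. By charge is meant the IAO charge. The labelled atoms are C5, N2 and O6 of the nitrile oxide and C1 and C9 of the alkene: C5-C1 and O6-C9 are the new bonds, C5-N2 drops to a double bond, and C1-C9 drops to a single bond. Signs aside, the labelled atoms bear 0.20 e less charge at the transition state than at the reactant end of the path. Of every 100 steps computed alike whose labelled atoms bear over 0.10 e less charge, signs aside, at the transition state, acetonitrile in the conductor-like model lowers the barrier in 31, leaves it about the same in 35 and raises it in 34: this step is one of the 35 with about the same barrier; in SMD acetonitrile leaves this step's barrier about the same.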